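In `COC(=O)[C:6](=[CH2:7])/[CH:2]=[CH:4]/COC/[CH:1]=[CH:3]/F>>COC(=O)[C:6]1=[CH:2][C@@H:4]2COC[C@H:1]2[C@H:3](F)[CH2:7]1`, a methyl ester group sits on C6, a fluorine atom sits on C3, and a tether of two methylene groups around one ether oxygen runs from C4 to C1. The step drawn here, read from left to right, is an intramolecular Diels-Alder reaction.

The reactant is a single open chain. Its C7-C6 and C2-C4 double bonds are joined through the C6-C2 single bond, and C7 is a methylene end. The C3-C1 double bond lies at the other end of the tether. The product is a single bicyclic molecule: a six-membered carbocycle made of C6, C2, C4, C1, C3 and C7, fused at C4-C1 to a five-membered ring that contains the ether oxygen.

Two bonds form, C7-C3 and C4-C1. C7-C6, C2-C4 and C3-C1 each drop to a single bond, and C6-C2 rises to a double bond. The ester group therefore stands on a carbon of the one ring double bond, and the fluorine atom stands on a saturated ring carbon bonded to C7. The reactant as drawn has no stereocentre, whereas C4, C1 and C3 are stereocentres in the product as drawn. The transition state has the trans shape: at the saddle point, the two atoms on C4 and C1 that lie in neither ring are on opposite sides of that bond.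

Geometries, harmonic frequencies and energies are all computed at B3LYP-D3(BJ)/def2-SVP in the gas phase; the class is one in which one molecule becomes another; both reaction energies are taken between the reactant and the product, each at its lowest located minimum, the reactant side's energy being taken off the product side's; free energies are for ideal gases at 298.15 K, each species at 1 atm. This step's reaction energy is -37.2 kcal/mol in electronic energy and -31.2 kcal/mol in free energy: a correction of +6.0 kcal/mol. Zero-point energy and thermal enthalpy give +2.0 kcal/mol of the correction, the entropy term +4.0 kcal/mol. Across all classes, over 14,077 computed steps in which one molecule becomes another (none larger than 26 non-hydrogen atoms), around a median of 0.0 kcal/mol, four in five of the corrections lie from -1.7 kcal/mol to +2.8 kcal/mol; for any such step of a class not counted here the electronic reaction energy stands as the estimate; margin 2.8 kcal/mol. Narrowed to this class (360 counted steps) the median correction is +7.5 kcal/mol and four in five fall between +6.3 kcal/mol and +9.1 kcal/mol; this step's own correction lies under that range. For a further step of the class: add 7.5 kcal/mol to its electronic reaction energy to obtain the one in free energy; margin 1.6 kcal/mol (how far that range reaches from its median); such a margin covers the correction alone and says nothing of how accurate either reaction energy is. Worked on this step, the rule by the count of molecules keeps -37.2 kcal/mol; computed: -31.2 kcal/mol; 6.0 kcal/mol apart, outside the count's margin of 2.8 kcal/mol. By the class's median, -37.2 kcal/mol plus 7.5 kcal/mol, the estimate for this step is -29.7 kcal/mol: a gap of 1.5 kcal/mol to the computed -31.2 kcal/mol, inside the class's margin of 1.6 kcal/mol; here the class's rule comes nearer; a step beyond the end of the class's range that lies nearer the median can still lie inside the class's margin, which is that range's longer side.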